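Which bonds have to be made and broken in `COC(OC)/[CH:1]=[S+:9]/[O-:5].CC(=O)[C:3]#[CH:2]>>COC(OC)[C@H:1]1[S:9][O:5][C:3](C(C)=O)=[CH:2]1`?

The step drawn here, read from left to right, is a 1,3-dipolar cycloaddition of a sulfine (a thiocarbonyl oxide) to an alkyne.

Two bonds form, C1-C2 and O5-C3. C1-S9 drops to a single bond, and C2-C3 drops to a double bond. S9-O5 is drawn as a single bond on both sides. No bond is drawn as breaking.

What does the sulfine `COC(/[CH:1]=[S+:9]/[O-:5])OC` bring to the step? It brings a chain of three atoms, C1, S9 and O5. C1 is double-bonded to S9, which carries the formal positive charge. O5 is bonded to S9 alone and carries the formal negative charge. Beyond the chain, C1 bears one hydrogen and a dimethoxymethyl group, a carbon with one hydrogen and two methoxy groups.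

What does the alkyne `[CH:2]#[C:3]C(C)=O` bring? It is a terminal alkyne with a triple bond between C2 and C3. C2 bears a hydrogen. C3 bears an acetyl group, attached through its carbonyl carbon.

Which end of the chain goes to which carbon? The carbon end, C1, bonds to C2, the alkyne carbon with the hydrogen. The oxygen end, O5, bonds to C3, the alkyne carbon with the acetyl group.

What shape do the reacting atoms take at the saddle point? C1, C2, C3, O5 and S9 form a ring of five atoms.

What is new in the product `COC(OC)[C@@H:1]1[CH:2]=[C:3](C(C)=O)[O:5][S:9]1`? It has a five-membered ring containing sulfur and oxygen bonded to each other, with C2-C3 as its double bond. The formal charges of the sulfine are gone. C3 now bears O5 beside its acetyl group, and C1 now bears four different substituents.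

Counted from the separated molecules: electronic energies, gas phase, geometries from B3LYP-D3(BJ)/def2-SVP throughout. Between M06-2X/def2-TZVP and ωB97M-V/def2-TZVP this step's barrier moves by +0.7 kcal/mol: from 13.9 kcal/mol to 14.6 kcal/mol. The class's own record, 511 steps computed alike: a median move of -0.5 kcal/mol, eight of ten from -1.1 kcal/mol to +0.2 kcal/mol: this step lies over the upper end of that span. A small median move, -0.5 kcal/mol: on a next step of this class computed alike allow for 0.7 kcal/mol around the barrier at M06-2X/def2-TZVP with the median added: so near the sum came to the barrier at ωB97M-V/def2-TZVP in eight of ten or more of these steps. On this step itself 13.9 kcal/mol with the median added gives 13.4 kcal/mol, 1.2 kcal/mol from the 14.6 kcal/mol at ωB97M-V/def2-TZVP: outside that allowance.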